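Start with the bonds that change in `CC[CH:1](CC)[S:7][S@:8](C)=[O:5]>>CC[C:1](CC)=[S:7].C[S:8][OH:5]`: H1-O5 forms, H1-C1 breaks and S7-S8 breaks. The step drawn here, read from left to right, is a syn elimination of a thiosulfinate over five centres, giving a thiocarbonyl compound and a sulfenic acid.

Now read the left-hand side with me. C1 carries two ethyl groups, the hydrogen H1 and the sulfur S7. S7 is joined to S8, and S8 carries a methyl group and the oxygen O5, drawn with a double bond. One molecule on the left gives two on the right. S7 leaves with C1 and its two ethyl groups, as `CC[C:1](=[S:7])CC`, and S8 leaves with its methyl group and O5, as `C[S:8][OH:5]`, where the former H1 now sits on O5. Between the two sides, C1-S7 rises to a double bond and S8-O5 drops to a single bond. Trace the atoms that take part, H1, C1, S7, S8 and O5, and you have the ring of five atoms of the transition state. Keep those five labels in view from here on.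

Two conventions come next, for everything you read below. Barriers are counted from the minimum at the reactant end of the path; unless something else is named they are given in electronic energy, in the gas phase, at B3LYP-D3(BJ)/def2-SVP. Bond orders are Wiberg bond orders in the IAO basis and charges are IAO charges.

Look at H1, which has to pass from C1 to O5, and at S7-S8, the bond that ties the two sulfur atoms. Once 2% of the stretch of the path in which the bonds change lies behind, the electronic energy at B3LYP-D3(BJ)/def2-SVP in the gas phase has come to 3.1 kcal/mol above the minimum at the reactant end of the path; H1-O5 measures 1.82 Å (bond order 0.08), H1-C1 measures 1.11 Å (0.85), S7-S8 measures 2.31 Å (0.70).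

Where, on the way of H1 from C1 to O5, does the transition state lie? The transition state comes at 49% of the stretch of the path in which the bonds change. How high is the climb to it for H1? The climb comes out as a 15.9 kcal/mol barrier at B3LYP-D3(BJ)/def2-SVP in the gas phase, in electronic energy, above the minimum at the reactant end of the path, with a 27.9 kcal/mol barrier at ωB97M-V/def2-TZVP//B3LYP-D3(BJ)/def2-SVP in the gas phase, in electronic energy, above the minimum at the reactant end of the path beside it. How far have the bonds at H1 and S7 changed there? At the transition state the three forming and breaking bonds stand, on average, at 51% of their change in bond order; under 40% counts as early and over 60% as late, so it is central; the per cent of the stretch measures something else, the place on the way. And do H1-C1 and H1-O5 change one after the other, or as a pair? Along the path H1-C1 and H1-O5 change together. And S7-S8, set beside H1-O5? At the transition state, H1-O5 and S7-S8 are about equally far along.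

Go on along the path now and look at H1-O5, H1-C1 and S7-S8 again. Once 74% of the stretch of the path in which the bonds change lies behind, the electronic energy at B3LYP-D3(BJ)/def2-SVP in the gas phase has come to 7.8 kcal/mol above the minimum at the reactant end of the path; H1-O5 measures 1.00 Å (bond order 0.77), H1-C1 measures 1.84 Å (0.09), S7-S8 measures 2.77 Å (0.16). The point at 74% of that stretch is not the path's end: its energy stands 5.0 kcal/mol above the minimum at the product end of the path. The step comes out with a reaction energy of 2.8 kcal/mol at B3LYP-D3(BJ)/def2-SVP in the gas phase, in electronic energy, between the minima at the two ends of the path. A basis as small as def2-SVP describes oxidised sulfur poorly. B3LYP-D3(BJ)/def2-SVP puts this step's reaction energy too low: on the same geometries ωB97M-V/def2-TZVP gives +10.9 kcal/mol.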